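`C[c:2]1[n:4][n:5][n:1](C(F)(F)F)[n:6]1`

I start with the ring. It has five atoms: C2, N4, N5, N1 and N6. A methyl group sits on C2. A trifluoromethyl group sits on N1. N6 is bonded to both of these substituted atoms, while N4 and N5 carry no substituent. I write the step down: `C[c:2]1[n:4][n:5][n:1](C(F)(F)F)[n:6]1>>C[C:2]#[N+:6][N-:1]C(F)(F)F.[N:4]#[N:5]`. As drawn, from left to right, this step is a loss of dinitrogen from a 2,5-disubstituted tetrazole to a nitrile imine.

Now I read the bonds. C2-N4 breaks. N1-N5 breaks. N4 and N5 leave as a separate molecule, joined by a triple bond as drawn. The remaining atoms form an open chain: the methyl group on C2, a triple bond from C2 to N6, then N1 with its trifluoromethyl group. As drawn, N6 carries a positive formal charge and N1 a negative one.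

The saddle point and the minima on both sides were optimised at B3LYP-D3(BJ)/def2-SVP. Every other level here is a single point on those geometries. I have three open questions. How high is the barrier at each level? What reaction energy does each level give? How far does each single point stand from the level of the geometries?

I fix the convention now: energies are given in electronic energy at B3LYP-D3(BJ)/def2-SVP in the gas phase, unless something else is named, and a barrier is counted from the reactant at its lowest located minimum. I begin where the geometries were found. The calculation finds a barrier in electronic energy above the reactant at its lowest located minimum at B3LYP-D3(BJ)/def2-SVP in the gas phase that comes to 31.4 kcal/mol. Now the single points. The series opens with a barrier in electronic energy above the reactant at its lowest located minimum at M06-2X/6-31G(d)//B3LYP-D3(BJ)/def2-SVP in the gas phase that comes to 39.6 kcal/mol. A change of basis set brings me to a barrier in electronic energy above the reactant at its lowest located minimum at M06-2X/def2-TZVP//B3LYP-D3(BJ)/def2-SVP in the gas phase that comes to 35.9 kcal/mol. The third single point, with another functional, gives a barrier in electronic energy above the reactant at its lowest located minimum at PBE0-D3(BJ)/def2-SVP//B3LYP-D3(BJ)/def2-SVP in the gas phase that comes to 39.7 kcal/mol.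

Next I compare the two ends of the step: the ring on one side, the two separate molecules on the other. I begin again where the geometries were found, and I note a 10.6 kcal/mol reaction energy in electronic energy between the separate, relaxed molecules of the two sides at B3LYP-D3(BJ)/def2-SVP in the gas phase. The series opens again with a 13.2 kcal/mol reaction energy in electronic energy between the separate, relaxed molecules of the two sides at M06-2X/6-31G(d)//B3LYP-D3(BJ)/def2-SVP in the gas phase. The change of basis set brings a 4.1 kcal/mol reaction energy in electronic energy between the separate, relaxed molecules of the two sides at M06-2X/def2-TZVP//B3LYP-D3(BJ)/def2-SVP in the gas phase. The third single point gives a 20.1 kcal/mol reaction energy in electronic energy between the separate, relaxed molecules of the two sides at PBE0-D3(BJ)/def2-SVP//B3LYP-D3(BJ)/def2-SVP in the gas phase.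

That leaves my last question, and I return to the barrier. I set each single point against the level of the geometries, in the same order as before. To begin, going from B3LYP-D3(BJ)/def2-SVP to M06-2X/6-31G(d)//B3LYP-D3(BJ)/def2-SVP, in electronic energy in the gas phase, raises the barrier, counted from the reactant at its lowest located minimum, by 8.2 kcal/mol. Next, going from B3LYP-D3(BJ)/def2-SVP to M06-2X/def2-TZVP//B3LYP-D3(BJ)/def2-SVP, in electronic energy in the gas phase, raises the barrier, counted from the reactant at its lowest located minimum, by 4.5 kcal/mol. Finally, going from B3LYP-D3(BJ)/def2-SVP to PBE0-D3(BJ)/def2-SVP//B3LYP-D3(BJ)/def2-SVP, in electronic energy in the gas phase, raises the barrier, counted from the reactant at its lowest located minimum, by 8.4 kcal/mol.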